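Look at the two reactants before anything else. The first is `O[C:5](O)=[O:7]`: C5 carries two hydroxyl groups and a double bond to O7. The second is `C[C:6](N)=[CH2:9]`: C6 carries a methyl group and an amino group, and it is doubly bonded to C9, a methylene end with nothing but hydrogens on it. You have two double bonds, and they can be laid side by side in two orientations, each closing a ring of four atoms.

Which bonds does each orientation need? In channel 2, written `O[C:5](O)=[O:7].C[C:6](N)=[CH2:9]>>C[C:6]1(N)[C:5](O)(O)[O:7][CH2:9]1`, C6-C5 forms and C9-O7 forms, and the product is `CC1(N)COC1(O)O`. In channel 1, written `O[C:5](O)=[O:7].C[C:6](N)=[CH2:9]>>C[C:6]1(N)[O:7][C:5](O)(O)[CH2:9]1`, C9-C5 forms and C6-O7 forms, and the product is `C[C:6]1(N)[CH2:9][C:5](O)(O)[O:7]1`. In the drawn structures of both channels C6-C9 drops to a single bond and C5-O7 drops to a single bond. Read the two products side by side. In that of channel 2 the carbon with methyl and amino groups is bonded to the carbon with the two hydroxyl groups. In that of channel 1 the ring oxygen sits between these two carbons.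

What would you say with the structures alone in front of you? The forecaster reasoned that the amino group would push electron density onto the methylene carbon and would support positive charge on its own carbon. It reasoned that the acid's carbon would be the electrophilic end of its double bond and that the oxygen would be the nucleophilic end. The forecaster argued that channel 1 would join ends of opposite polarity in both new bonds, while channel 2 would join like to like. The forecaster expected that channel 1 would have the clearly lower barrier.

Now to the saddle points, and a word on terms: by bond order is meant the Wiberg bond order in the IAO basis, by charge the IAO charge, at B3LYP-D3(BJ)/def2-SVP on the data set's geometries. How far have the two new bonds of channel 2 come? There C6-C5 has made 43% of its change in bond order at the transition state of channel 2, and C9-O7 has made 36% of its change in bond order. As for its position, the transition state of channel 2 is early. The four ring atoms there are C6 with a charge of -0.02 e at the transition state of channel 2, C9 with a charge of -0.07 e and O7 with a charge of -0.60 e, and beside them stands C5 with a charge of 0.66 e.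

Turn to channel 1 and ask the same. There C9-C5 has made 83% of its change in bond order at the transition state of channel 1, and C6-O7 has made 14% of its change in bond order. On these two bonds: C9-C5 is further along than C6-O7 at the transition state of channel 1. As for the position, the transition state of channel 1 is central. The calculation gives C9 with a charge of -0.33 e at the transition state of channel 1 and C6 with a charge of 0.34 e. On the oxygen in the two saddle points: the charge on O7 at the transition state of channel 1, -0.71 e, is more negative than that at the transition state of channel 2, -0.60 e.

How high are the barriers? A convention comes before any answer: energies are given in electronic energy at B3LYP-D3/TZVP in the gas phase, unless something else is named, and a barrier is counted from the separate reactants, each as the data set optimised it on its own. The energies are the RGD1 data set's own, at B3LYP-D3/TZVP; the set assigned each saddle point to its reaction with a trained classifier and reports no path followed from any of them at a DFT level; bond orders and charges are ours, at B3LYP-D3(BJ)/def2-SVP on the data set's geometries. On which barrier lies where: the blind forecast that channel 1 would have the lower barrier holds: the barrier in electronic energy at B3LYP-D3/TZVP in the gas phase (above the separate reactants, each as the data set optimised it on its own) on channel 1, 20.9 kcal/mol, is lower than that on channel 2, 59.1 kcal/mol. The calculation finds that the barrier in electronic energy at B3LYP-D3/TZVP in the gas phase (above the separate reactants, each as the data set optimised it on its own) of channel 2 lies 38.2 kcal/mol above that of channel 1. On the size of that gap: the blind forecast of 9.0 kcal/mol for the gap by which channel 1 would lie below the other, both barriers taken in electronic energy at B3LYP-D3/TZVP in the gas phase (above the separate reactants, each as the data set optimised it on its own), came out 29.2 kcal/mol too small. No winner is named among these channels: the data set holds further channels from this reactant that are not told here.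

And the two product sides? The calculation finds that the reaction energy in electronic energy at B3LYP-D3/TZVP in the gas phase (between the molecules of the two sides, each as the data set optimised it on its own) on channel 2, 7.7 kcal/mol, is higher than that on channel 1, -0.6 kcal/mol.

One atom is left, the acid's carbon: the charge on C5 at the transition state of channel 2, 0.66 e, is more positive than that at the transition state of channel 1, 0.59 e. Does the charge on C5 go along with the barrier here? In this pair the lower barrier in electronic energy at B3LYP-D3/TZVP in the gas phase goes with the less positive charge on C5 at the transition state.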